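`[CH2:3]=[S+:8][O-:4].C/[CH:9]=[CH:7]\C=O`

Which bonds have to be made and which broken among C3, S8, O4, C7 and C9 in `[CH2:3]=[S+:8][O-:4].C/[CH:9]=[CH:7]\C=O>>C[C@H:9]1[O:4][S:8][CH2:3][C@H:7]1C=O`?

The step drawn here, read from left to right, is a 1,3-dipolar cycloaddition of a sulfine (a thiocarbonyl oxide) to an alkene.

Two bonds form: C3-C7 and O4-C9. No bond breaks outright. C3-S8 drops to a single bond, and C7-C9 drops to a single bond. S8-O4 is drawn as a single bond on both sides of the arrow.

What are the two molecules? The sulfine `[CH2:3]=[S+:8][O-:4]` is a chain of three heavy atoms. C3 is a methylene end, joined by a double bond to S8, which carries the formal positive charge. S8 is also joined to O4, which carries the formal negative charge. The alkene `C/C=C\C=O` is a four-carbon aldehyde, with the methyl group and the formyl group drawn cis across the double bond.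

What sits at the reacting atoms? C9 carries the methyl group and one hydrogen, C7 carries the formyl group and one hydrogen, and C3 carries two hydrogens. S8 and O4 bear no further substituent.

What shape does the saddle point have? There the reacting atoms form a ring of five atoms, and the transition state is exo, with the formyl group s-cis to the C7-C9 double bond.

What is new in the product `C[C@H:9]1[O:4][S:8][CH2:3][C@H:7]1C=O`? It holds a saturated five-membered ring of three carbons, one oxygen and one sulfur, and it bears no formal charges. C3 now links S8 to C7, and O4 links S8 to C9. C7 and C9 are drawn as stereocentres, with the formyl group on C7 and the methyl group on C9.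

Gas phase, electronic energies, barriers from the separated molecules; the geometries come from B3LYP-D3(BJ)/def2-SVP. From B3LYP/def2-SVP to B3LYP-D3(BJ)/def2-SVP this step's barrier goes from 13.9 kcal/mol to 6.2 kcal/mol: by -7.7 kcal/mol. Of its class 423 steps are computed alike: for them that move has a median of -10.3 kcal/mol, and eight of ten lie between -12.4 kcal/mol and -8.1 kcal/mol: this step lies over the upper end of that span. In eight of ten or more of these steps the class's median, added to the barrier at B3LYP/def2-SVP, gave the barrier at B3LYP-D3(BJ)/def2-SVP to within 2.2 kcal/mol: on a next step of the class computed alike allow for that much. Held against this step: the sum, 3.6 kcal/mol, lies 2.6 kcal/mol from the barrier at B3LYP-D3(BJ)/def2-SVP, 6.2 kcal/mol: outside the allowance. The def2-SVP basis is too small for the bonds of oxidised sulfur. On the same geometries the more reliable ωB97M-V/def2-TZVP gives this step a barrier of 16.3 kcal/mol.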